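How far does the barrier of `[H]/[N:3]=[C:9](\C)CC.C[CH2:6][OH:5]>>CC[C:9](C)([NH:3][CH2:6]C)[OH:5]` depend on the way it is calculated, and what do I allow for on a next step of its kind?

C6-N3 and O5-C9 have to be made, C6-O5 has to be broken, and C9-N3 drops to a single bond. The steps classed with this one are steps that start from two molecules, taken from a public data set and computed anew; they share one pattern of bonds with it: a carbon-nitrogen bond forms, a carbon-oxygen bond forms, a carbon-oxygen bond breaks and a carbon-nitrogen double bond becomes a single bond. Of a structure only the changing bonds, and which of them have an atom in common, decide on membership; 10 non-hydrogen atoms is the largest member's size.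

Look at the two molecules as drawn; both are neutral. One is an imine: N3 carries one hydrogen and is double-bonded to C9, and C9 carries a methyl group and an ethyl group. The other is ethanol: C6 is its methylene carbon, with a methyl group on it, and O5 is its hydroxyl oxygen, bonded to C6 and carrying one hydrogen. The bond that breaks lies inside ethanol, and the bond that drops to a single bond lies inside the imine. Each new bond joins the two molecules, N3 to C6 and C9 to O5. At the saddle point the reacting atoms form a ring of four atoms, running N3, C9, O5, C6 and back to N3. In the product C9 bears a hydroxyl group as well as its amino nitrogen, and N3 bears an ethyl group.

Counted from the separated molecules: electronic energies, gas phase, geometries from B3LYP-D3(BJ)/def2-SVP throughout. The barrier of this step: 81.7 kcal/mol at M06-2X/def2-TZVP; 78.0 kcal/mol at ωB97M-V/def2-TZVP; the move, -3.7 kcal/mol. For that change the class's median is -2.6 kcal/mol over 70 steps computed alike; eight of ten lie between -3.7 kcal/mol and -1.7 kcal/mol; this step lies at the lower edge of that span. For a next step computed alike expect the barrier at ωB97M-V/def2-TZVP within 1.1 kcal/mol of its barrier at M06-2X/def2-TZVP plus the class's median: in the class itself that held for eight of ten or more of the steps. This step itself: 81.7 kcal/mol at M06-2X/def2-TZVP against 78.0 kcal/mol at ωB97M-V/def2-TZVP, 3.7 kcal/mol apart; with the median added 79.1 kcal/mol, 1.1 kcal/mol apart: within the allowance. The 70 steps counted include this step.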